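How high is the barrier in this step, and what has to be known before that number means anything? The drawn reaction comes first: `c1(OC)cc(/C(C)=C(/C(=C\c2ccccc2)[C:2](=O)[O-:7])C(OC)=O)cc(OC)c1.c1([CH2:8][Br:9])ccc(cc1)F>>O(c1cc(OC)cc(c1)/C(=C(C(OC)=O)/C(=C\c1ccccc1)[C:2](=O)[O:7][CH2:8]c1ccc(F)cc1)C)C.[Br-:9]`. As drawn, the step is a substitution of halide by a carboxylate.

Read off the drawing, two bonds are at stake: O7-C8 forms and C8-Br9 breaks. O7 carries the formal negative charge and sits on C2, the carboxylate carbon, which holds a second oxygen as well. C2 is attached to an alkene carbon whose double-bond partner bears a phenyl ring. The neighbouring carbon carries the methyl ester group and is double-bonded to a carbon with a methyl group and a dimethoxyphenyl ring. C8 is a methylene carbon, bonded to bromine and to a benzene ring with fluorine at the opposite ring position. The negative charge stands on O7 on the left of the arrow and on Br9 on the right.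

What does a sceptic need from here? Each bond needs a reference. The computation finds C8-Br9 of length 1.98 Å at the reactant end and O7-C8 measuring 1.45 Å at the end of the path. What stands at the transition state, between those two pictures? The optimised structure shows O7-C8 measuring 2.03 Å and C8-Br9 at 2.50 Å in the transition structure.

Distances alone leave a question open. GFN2-xTB supplied both the charges and the Wiberg bond orders. With those definitions, how much bonding do the two reacting pairs of atoms show? The saddle point carries an O7-C8 bond order of 0.31 in the transition state and a C8-Br9 bond order of 0.47. O7 is bonded to C2 on both sides of the arrow, drawn single each time. What does the calculation make of that bond? The same structure has a C2-O7 bond order of 1.35.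

Which partner gives charge, and which one takes it? The substrate has given up charge at the transition state, and the fluorobenzyl bromide has taken up charge at the transition state.

One unknown remains, the height asked about at the beginning. The origin of both energies and geometries is OrbMol v2, a neural network potential. A height needs a convention: gas-phase free energy (298 K, 1 atm, low modes treated after Grimme) is meant, measured from the complex of both partners, unless said otherwise. Computed for this step, the height is a 14.2 kcal/mol barrier. The path was traced from a single initial conformer. The potential was built to copy ωB97M-V with def2-TZVPD.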